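`C[O:5]/[C:1](C)=[C:7](/O)[C:6]#N`

Made and broken here are bonds among C1, O5, C6 and C7 of `C[O:5]/[C:1](C)=[C:7](/O)[C:6]#N>>C[O:5][C:6]#N.C[C:1]#[C:7]O`. This step is classed by the bonds that change in it: a carbon-oxygen bond forms, a carbon-carbon bond breaks, a carbon-oxygen bond breaks and a carbon-carbon double bond becomes a triple bond; the other members are steps that start from one molecule, taken from a public data set and computed anew, that share this pattern. Of a structure only the changing bonds, and which of them have an atom in common, decide on membership; 10 non-hydrogen atoms is the largest member's size.

The reactant is one open-chain molecule built round the double bond between C1 and C7. C1 bears a methyl group and the methoxy oxygen O5. C7 bears a hydroxyl group and C6, the carbon of the cyano group. Neither end of the double bond carries a hydrogen. As drawn, O5 and C6 stand on the same side of the double bond, and the methoxy and hydroxyl groups stand on opposite sides. O5 is bonded to C1 and to its methyl carbon, and in the reactant it has no bond to C6.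

The C1-O5 bond breaks and the O5-C6 bond forms: the methoxy group passes from C1 to C6. The C7-C6 bond breaks as well, and the cyano carbon parts from C7. The C1-C7 double bond rises to a triple bond. At the saddle point the reacting atoms form a ring of four atoms, in the sequence C1, O5, C6, C7. The products are two molecules: methyl cyanate, in which O5 now bears the methyl group and C6, and an ynol, in which C1 bears a methyl group and C7 a hydroxyl group at the ends of the new triple bond.

One level throughout, B3LYP-D3(BJ)/def2-SVP, geometries and harmonic frequencies included; 298.15 K, an ideal gas at 1 atm; in this class one molecule passes through the saddle point; each barrier is taken from the minimum at the reactant end of the path. A free energy of activation holds more than the electronic barrier: the changes in zero-point energy and thermal enthalpy, and the entropy change times minus the temperature. In free energy the barrier of this step reads 79.0 kcal/mol, in electronic energy 81.1 kcal/mol: they differ by the correction, -2.1 kcal/mol. Among 78 steps of this class the correction runs from -4.5 kcal/mol to -2.0 kcal/mol in four cases of five, with -3.0 kcal/mol as its median; the step told here lies inside that range. On a further step of the class take 3.0 kcal/mol off the electronic barrier and keep a margin of 1.5 kcal/mol: that held in at least four of five counted steps. The rule's answer for this step is 78.1 kcal/mol, the calculated barrier 79.0 kcal/mol; they part by 0.9 kcal/mol: inside the margin.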